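The reaction `C[C:6]1([C:4](N)=[CH2:7])N[C:8]1(C)[CH3:3]>>C/[C:6](N[C:8](C)=[CH2:3])=[C:4](/N)[CH3:7]` starts from a three-membered ring of C6, C8 and a nitrogen bearing one hydrogen, with methyl groups on both ring carbons and an amino-substituted alkene on C6. Sorted by what happens to the bonds, this step stands with steps that start from one molecule, from two public data sets, recomputed alike, in which likewise a carbon-hydrogen bond forms, a carbon-carbon bond breaks, a carbon-hydrogen bond breaks, two carbon-carbon single bonds become double bonds and a carbon-carbon double bond becomes a single bond. For the class it counts which bonds change and which of them share an atom, nothing else in the molecule; no member has more than 10 non-hydrogen atoms. Within that alkene, C4 is the carbon bonded to C6 and carries the amino group, and C7 is its terminal methylene. C8 carries two methyl groups; one of them is C3, which holds H3 among its three hydrogens. The reacting carbons run in one line from C3 through C8 and C6 to C4 and C7. The ring bond C6-C8 breaks, which opens the three-membered ring. In the same step C3-H3 breaks and C7-H3 forms. At the saddle point the reacting atoms, H3 included, form a ring of six atoms. The product is an open chain with the nitrogen between two alkene units: C8-C3 rises to a double bond, with C3 now a terminal methylene, C6-C4 rises to a double bond, and C7-C4 drops to a single bond, with C7 now a methyl group on C4. Both barriers are electronic energies in the gas phase, counted from the minimum at the reactant end of the path, on geometries from B3LYP-D3(BJ)/def2-SVP. This step's barrier reads 53.8 kcal/mol at B3LYP-D3(BJ)/def2-SVP and 59.9 kcal/mol at ωB97M-V/def2-TZVP, a move by +6.1 kcal/mol. In its class, 50 steps computed alike, the same change comes to +6.9 kcal/mol in the median and to between +5.2 kcal/mol and +10.1 kcal/mol in eight of ten: this step lies inside that span. What to allow for on a next step of this class computed alike: 3.2 kcal/mol around the barrier at B3LYP-D3(BJ)/def2-SVP with the class's median added, as in eight of ten or more of these steps. Two distances for this step: 6.1 kcal/mol between its barriers at B3LYP-D3(BJ)/def2-SVP and at ωB97M-V/def2-TZVP as they stand, 0.8 kcal/mol once the median is added (60.7 kcal/mol): the latter is within the allowance. The 50 steps counted include this step.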